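`C[B:2](C)[CH3:7].FC(F)[C:3](=[O:4])[OH:1]`

Exam question: how high is the barrier of the step below at each level of theory applied to it, and how far does each number differ from the value at the level of the optimisation?

Boron atom B2 carries three methyl groups, and C7 is the carbon of one of them. In the acid, C3 bears a difluoromethyl group, the doubly bonded O4 and the hydroxyl oxygen O1, and O1 carries H1. The reaction as drawn is `C[B:2](C)[CH3:7].FC(F)[C:3](=[O:4])[OH:1]>>[CH4:7].C[B:2](C)[O:4][C:3](C(F)F)=[O:1]`. Two bonds form, B2-O4 and C7-H1, and two break, B2-C7 and H1-O1. O1-C3 rises to a double bond and C3-O4 drops to a single bond. The step drawn here, read from left to right, is a protonolysis of a carbon-boron bond by a carboxylic acid through a six-membered ring. At the saddle point the reacting atoms form a ring of six atoms.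

The saddle point and the minima on both sides were optimised at B3LYP-D3(BJ)/def2-SVP, and every other level is a single point on those geometries. How high does the saddle point stand at each level? What reaction energy belongs to each? How far does each barrier lie from the one at the level of the optimisation?

Barriers are counted from the separated molecules; unless something else is named they are given in electronic energy, in the gas phase, at B3LYP-D3(BJ)/def2-SVP. On that footing the calculation gives a barrier of 4.7 kcal/mol in electronic energy above the separated molecules at B3LYP-D3(BJ)/def2-SVP in the gas phase. The first single point changes the basis set alone and yields a barrier of 10.5 kcal/mol in electronic energy above the separated molecules at B3LYP-D3(BJ)/def2-TZVP//B3LYP-D3(BJ)/def2-SVP in the gas phase. The second keeps that basis set, changes the functional and brings a barrier of 5.6 kcal/mol in electronic energy above the separated molecules at PBE0-D3(BJ)/def2-TZVP//B3LYP-D3(BJ)/def2-SVP in the gas phase. A third functional on that same basis set leads to a barrier of 8.4 kcal/mol in electronic energy above the separated molecules at ωB97M-V/def2-TZVP//B3LYP-D3(BJ)/def2-SVP in the gas phase. Two single points remain, with one functional on two basis sets. One of them arrives at a barrier of 5.2 kcal/mol in electronic energy above the separated molecules at M06-2X/6-31G(d)//B3LYP-D3(BJ)/def2-SVP in the gas phase. The other arrives at a barrier of 9.2 kcal/mol in electronic energy above the separated molecules at M06-2X/6-311+G(d,p)//B3LYP-D3(BJ)/def2-SVP in the gas phase.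

Now the energy between the two sides of the drawn reaction, taken in the same sequence. The starting entry is a reaction energy in electronic energy between the separate, relaxed molecules of the two sides at B3LYP-D3(BJ)/def2-SVP in the gas phase that comes to -30.6 kcal/mol. Next comes a reaction energy in electronic energy between the separate, relaxed molecules of the two sides at B3LYP-D3(BJ)/def2-TZVP//B3LYP-D3(BJ)/def2-SVP in the gas phase that comes to -29.4 kcal/mol. The two further functionals on that basis set bring a reaction energy in electronic energy between the separate, relaxed molecules of the two sides at PBE0-D3(BJ)/def2-TZVP//B3LYP-D3(BJ)/def2-SVP in the gas phase that comes to -27.1 kcal/mol and a reaction energy in electronic energy between the separate, relaxed molecules of the two sides at ωB97M-V/def2-TZVP//B3LYP-D3(BJ)/def2-SVP in the gas phase that comes to -28.8 kcal/mol. The last pair consists of a reaction energy in electronic energy between the separate, relaxed molecules of the two sides at M06-2X/6-31G(d)//B3LYP-D3(BJ)/def2-SVP in the gas phase that comes to -33.9 kcal/mol and a reaction energy in electronic energy between the separate, relaxed molecules of the two sides at M06-2X/6-311+G(d,p)//B3LYP-D3(BJ)/def2-SVP in the gas phase that comes to -28.5 kcal/mol.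

That leaves the distance of each barrier from the starting value, again in the same sequence. For the first single point, in electronic energy in the gas phase, the change from B3LYP-D3(BJ)/def2-SVP to B3LYP-D3(BJ)/def2-TZVP//B3LYP-D3(BJ)/def2-SVP raises the barrier, counted from the separated molecules, by 5.8 kcal/mol. For the second, in electronic energy in the gas phase, the change from B3LYP-D3(BJ)/def2-SVP to PBE0-D3(BJ)/def2-TZVP//B3LYP-D3(BJ)/def2-SVP moves the barrier, counted from the separated molecules, by 0.9 kcal/mol, which counts as about the same. For the third, in electronic energy in the gas phase, the change from B3LYP-D3(BJ)/def2-SVP to ωB97M-V/def2-TZVP//B3LYP-D3(BJ)/def2-SVP raises the barrier, counted from the separated molecules, by 3.7 kcal/mol. For the fourth, in electronic energy in the gas phase, the change from B3LYP-D3(BJ)/def2-SVP to M06-2X/6-31G(d)//B3LYP-D3(BJ)/def2-SVP moves the barrier, counted from the separated molecules, by 0.5 kcal/mol, which counts as about the same. For the fifth, in electronic energy in the gas phase, the change from B3LYP-D3(BJ)/def2-SVP to M06-2X/6-311+G(d,p)//B3LYP-D3(BJ)/def2-SVP raises the barrier, counted from the separated molecules, by 4.5 kcal/mol.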